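Study notes on one step, drawn as `[CH2:2]=[NH+:8][CH2-:4].COC[C:7]#[CH:9]>>COC[C:7]1=[CH:9][CH2:2][NH:8][CH2:4]1`. On seeing these structures the forecaster judged the unsubstituted three-atom unit to be a very reactive one. As drawn, from left to right, this step is a 1,3-dipolar cycloaddition of an azomethine ylide to an alkyne. Partner A is `[CH2:2]=[NH+:8][CH2-:4]`, which bears C2, C4 and N8, and partner B is `[CH:9]#[C:7]COC`, which bears C7 and C9.

Reading the drawing first. In partner A, C2 and C4 flank N8, and each of the two carbons carries two hydrogens. C2 is drawn double to N8, N8 bears the formal plus charge and C4 the formal minus charge. In partner B, C7 carries the methoxymethyl group and C9 is the terminal carbon of the triple bond, with its one hydrogen. Two bonds form, C2-C9 and C4-C7, so a five-membered ring closes through C2, N8, C4, C7 and C9. C2-N8 drops to a single bond, and C9-C7 is drawn triple on the left and double on the right. On the right N8 carries a hydrogen and no charge.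

Now the forecast. The forecaster reasoned that partner B lacks a strong activating group. It thought that the methoxymethyl group would polarize the triple bond only weakly. The lost conjugation in partner A should cost energy. Bending the linear alkyne should cost energy as well. The forecaster inferred a barrier from these costs and from the reactivity of partner A. Building two sigma bonds should release a great deal of energy. The forecaster concluded that this exothermicity should keep the transition state early. Long forming bonds should go with that. The forecaster argued that C9 should have the slightly larger orbital coefficient. That should make C2-C9 the shorter forming bond and leave C4-C7 the longer one. The forecaster guessed a value for the barrier and one for each of the two lengths.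

So, the calculation. How long are the new bonds at the saddle point? The optimised structure has C2-C9 measuring 2.52 Å at the transition state. The forecast of 2.20 Å for C2-C9 came out 0.32 Å too short. The second new bond shows C4-C7 measuring 2.55 Å. The forecast of 2.35 Å for C4-C7 came out 0.20 Å too short. For reference, the finished ring has C2-C9 measuring 1.51 Å at the product end of the path and C4-C7 measuring 1.52 Å.

A note on terms before the next question: the bond orders are of Wiberg's kind, in the IAO basis and the charges are IAO charges, at B3LYP-D3(BJ)/def2-SVP. How far have the bonds come at the saddle point? The new bonds stand at C2-C9 with a bond order of 0.20 at the transition state and C4-C7 with a bond order of 0.18. The bonds already present in the partners come out as C2-N8 with a bond order of 1.37, N8-C4 with a bond order of 1.36 and C9-C7 with a bond order of 2.66. Counted as a share of the whole change, C2-C9 has made 17% of its change in bond order, and C4-C7 has made 15% of its change in bond order. At the transition state, C2-C9 and C4-C7 are about equally far along. On average the two forming bonds stand at 16% of their change in bond order at the transition state. The blind forecast that the transition state would be early holds: the transition state is early. The path has a single stage.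

And where does the charge go? On the ends of partner A the calculation has C2 with a charge of -0.36 e at the reactant end of the path, then C2 with a charge of -0.30 e at the transition state. Its other end has C4 with a charge of -0.37 e at the reactant end of the path, then C4 with a charge of -0.32 e at the transition state. On partner B there is C9 with a charge of -0.23 e at the reactant end of the path, then C9 with a charge of -0.26 e at the transition state. The substituted carbon has C7 with a charge of -0.05 e at the reactant end of the path, then C7 with a charge of -0.08 e at the transition state. Per partner, partner A has given up 0.12 e of charge at the transition state, and partner B has taken up 0.12 e of charge at the transition state.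

Energies last. Energies are given in electronic energy at ωB97M-V/def2-TZVP//B3LYP-D3(BJ)/def2-SVP in the gas phase and a barrier is counted from the complex of the two partners, unless something else is named. On the price of reshaping the two molecules, the electronic distortion energy of partner A at B3LYP-D3(BJ)/def2-SVP in the gas phase, 3.8 kcal/mol, and that of partner B, 4.7 kcal/mol, are about the same. Against that stands an electronic interaction energy of -10.9 kcal/mol between the two distorted partners at the transition state at B3LYP-D3(BJ)/def2-SVP in the gas phase. Across the whole step the calculation has a -84.2 kcal/mol reaction energy at ωB97M-V/def2-TZVP//B3LYP-D3(BJ)/def2-SVP in the gas phase, in electronic energy, between the minima at the two ends of the path. The climb itself comes out as a barrier of 2.8 kcal/mol at ωB97M-V/def2-TZVP//B3LYP-D3(BJ)/def2-SVP in the gas phase, in electronic energy, above the complex of the two partners. The blind forecast of 9.0 kcal/mol for the barrier in electronic energy above the complex of the two partners at ωB97M-V/def2-TZVP//B3LYP-D3(BJ)/def2-SVP in the gas phase came out 6.2 kcal/mol too high.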